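The forecaster thought of the alkene before anything else and judged it essentially unactivated. The step on the page is `n12c3cc(c(cc3c(=O)c(C(=O)O)c2S[C@@H]1C)F)N1CCN(CC1)C[CH:4]=[CH2:1].C1CCC(CC1)[C:2]#[N+:3][O-:8]>>c1(c(=O)c2c(cc(N3CCN(CC3)C[C@H:4]3[CH2:1][C:2](=[N:3][O:8]3)C3CCCCC3)c(F)c2)n2c1S[C@@H]2C)C(=O)O`. The drawing shows a cycloaddition of a nitrile oxide to a terminal alkene. The allyl group stands on a piperazine nitrogen: C1 is its terminal carbon, and C4 is the carbon that carries the methylene. In the cyclohexyl nitrile oxide, C2 bears the ring and N3 stands between C2 and O8. In the product, C1-C2 and C4-O8 are new bonds, and C1, C2, N3, O8 and C4 make up a ring.

The forecaster had the drawings, the changing bonds, the method and what was asked, but no number. The forecaster reasoned that the piperazine nitrogen would exert only a weak inductive pull on the alkene because a methylene separated them. The distant fused core should barely matter electronically. The forecaster judged the cyclohexyl group to be a non-conjugating alkyl group that would slightly stabilise the nitrile oxide. It should add little cost because, the forecaster mistakenly supposed, the linear dipole would present C2 end-on; a nitrile oxide in fact meets an alkene side-on. The forecaster argued that the main expense would be bending the dipole at C2 and N3 while the alkene pyramidalised. Bond formation should repay only part of that expense. The forecaster inferred a figure for the barrier from those costs.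

The forecaster expected C1-C2 to be the shorter of the forming bonds at the saddle point. The forecaster reasoned that C1 was an unhindered terminal carbon and that C2 carried the large orbital coefficient. C4-O8 should be the longer because C4 was substituted and oxygen should form its bond later.

Now the calculation. The origin of both energies and geometries is the neural network potential OrbMol v2. The potential was trained to match ωB97M-V/def2-TZVPD. A small network trained on similar steps at the potential's target DFT level corrected geometries and energies alike. For the height of the step, barriers are counted from the two partners' complex, in gas-phase electronic energy. The whole step comes with a -43.6 kcal/mol reaction energy from start to end of the path. The climb to the transition state is a barrier that comes to 20.0 kcal/mol. The blind forecast of 14.5 kcal/mol for the barrier was 5.5 kcal/mol too low. Just one starting conformer and arrangement of the partners was followed.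

Turning to the product geometry, the new bonds measure C1-C2 at 1.50 Å at the path's end, with C4-O8 of length 1.45 Å at the path's end. For how far the bonds have changed, GFN2-xTB gave charges and Wiberg bond orders. The transition state shows C1-C4 with a bond order of 1.69 at the saddle point, C2-N3 with a bond order of 2.11 and N3-O8 with a bond order of 1.35. The new bonds appear there with C1-C2 with a bond order of 0.27, alongside C4-O8 with a bond order of 0.18.

That leaves the distances themselves. The optimised structure shows a C1-C2 distance of 2.16 Å in the transition structure. The forecast of 2.24 Å for C1-C2 ended up 0.08 Å too long. Beside it stands C4-O8 at 2.30 Å at the saddle point. The forecast of 2.36 Å for C4-O8 was 0.06 Å too long.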